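Let us begin with what is on the board: `C[C:2]1(C)[C:1](=O)[O:4][C@H:6]1C(F)(F)F`, a four-membered ring that holds an ester group. C2 carries two methyl groups and sits next to the carbonyl carbon C1. C6 carries the trifluoromethyl group and one hydrogen, and it is bonded to the ring oxygen O4. C2 and C6 are bonded to each other, so the ring reads C1, O4, C6, C2.

We see two ways to take this ring apart, and both touch the same four ring bonds. In the loss of carbon dioxide, written as `C[C:2]1(C)[C:1](=O)[O:4][C@H:6]1C(F)(F)F>>C[C:2](C)=[CH:6]C(F)(F)F.O=[C:1]=[O:4]`, C2-C1 and C6-O4 break. On that path C2-C6 rises to a double bond and O4-C1 rises to a double bond. Out come carbon dioxide and the alkene `CC(C)=CC(F)(F)F`. In the loss of a ketene, written as `C[C:2]1(C)[C:1](=O)[O:4][C@@H:6]1C(F)(F)F>>C[C:2](C)=[C:1]=O.FC(F)(F)[CH:6]=[O:4]`, the pairs trade places: C2-C6 and O4-C1 break. On this path C2-C1 rises to a double bond and C6-O4 rises to a double bond. Out come the ketene `CC(C)=C=O` and the aldehyde `O=CC(F)(F)F`. The starting rings drawn for the two paths are mirror images, but either enantiomer can take either path.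

By bond order is meant the Wiberg bond order in the IAO basis, by charge the IAO charge, at B3LYP-D3(BJ)/def2-SVP. Three things now stand open for us. How far has each breaking bond come at each transition state? How high is each barrier? And what charges do the four ring atoms carry at the two transition states?

We take the loss of carbon dioxide to its transition state. In the calculation, C2-C1 has covered 48% of the way to its product bond order at the transition state of the loss of carbon dioxide path, and C6-O4 has covered 73% of the way to its product bond order. Which of the pair has moved on further? At the transition state of the loss of carbon dioxide path, C2-C1 is less advanced than C6-O4.

Now we do the same for the loss of a ketene, where the breaking pair is C2-C6 and O4-C1. The optimised structure has it that C2-C6 has covered 51% of the way to its product bond order at the transition state of the loss of a ketene path, and O4-C1 has covered 81% of the way to its product bond order. And which of this pair has moved on further? At the transition state of the loss of a ketene path, C2-C6 is less advanced than O4-C1. Where do the two transition states stand along their paths? The transition state is late in both paths.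

That brings us to the heights, which the drawings alone leave open. Energies are given in electronic energy at ωB97M-V/def2-TZVP//B3LYP-D3(BJ)/def2-SVP in the gas phase, unless something else is named, and a barrier is counted from the reactant at its lowest located minimum. Setting the two paths side by side, from the loss of a ketene path to the loss of carbon dioxide path the barrier in electronic energy above the reactant at its lowest located minimum at ωB97M-V/def2-TZVP//B3LYP-D3(BJ)/def2-SVP in the gas phase goes down by 12.0 kcal/mol, from 61.1 kcal/mol to 49.1 kcal/mol. The loss of carbon dioxide path is favoured over the loss of a ketene path, of the paths computed. How does the pair look at the level used for the geometries? The barrier in electronic energy above the reactant at its lowest located minimum at B3LYP-D3(BJ)/def2-SVP in the gas phase on the loss of carbon dioxide path, 44.1 kcal/mol, is lower than that on the loss of a ketene path, 58.7 kcal/mol. And what of the two product sides? The reaction energy in electronic energy between the separate, relaxed molecules of the two sides at ωB97M-V/def2-TZVP//B3LYP-D3(BJ)/def2-SVP in the gas phase on the loss of a ketene path, 42.2 kcal/mol, is higher than that on the loss of carbon dioxide path, -12.1 kcal/mol.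

Now we go round the ring atoms at the two transition states, taken in turn. On the carbon that bears the methyl groups and on the ring oxygen, the charge on C2 at the transition state of the loss of carbon dioxide path, -0.06 e, is more positive than that at the transition state of the loss of a ketene path, -0.09 e, and the charge on O4 at the transition state of the loss of carbon dioxide path, -0.48 e, is more positive than that at the transition state of the loss of a ketene path, -0.55 e. At the carbonyl carbon, the charge on C1 at the transition state of the loss of carbon dioxide path, 0.59 e, is more positive than that at the transition state of the loss of a ketene path, 0.52 e. That leaves C6, the carbon with the trifluoromethyl group, and here the calculation has that the charge on C6 at the transition state of the loss of carbon dioxide path, 0.03 e, is more negative than that at the transition state of the loss of a ketene path, 0.16 e. Does the charge on C6 at the transition state go along with the barrier here?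

In this pair the lower barrier in electronic energy above the reactant at its lowest located minimum at ωB97M-V/def2-TZVP//B3LYP-D3(BJ)/def2-SVP in the gas phase goes with the less positive charge on C6 at the transition state.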